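`Fc1ccccc1[C:8](=[O:7])/[CH:2]=[CH:3]\[O:9][SiH3:5]`

The silyl group sits on O9, the oxygen bonded to C3. C3 is double-bonded to C2, C2 is bonded to C8, and C8 carries the carbonyl oxygen O7 and a phenyl ring that bears fluorine on the ring carbon next to its point of attachment. Three carbons, C3, C2 and C8, thus link O9 to O7. The step as drawn is `Fc1ccccc1[C:8](=[O:7])/[CH:2]=[CH:3]\[O:9][SiH3:5]>>Fc1ccccc1/[C:8]([O:7][SiH3:5])=[CH:2]/[CH:3]=[O:9]`. The step drawn here, read from left to right, is a 1,5-shift of a silyl group between the two oxygens of a silyl enol ether of a 1,3-dicarbonyl compound.

Read from the drawing, O7-Si5 forms and O9-Si5 breaks. C3-O9 rises to a double bond and O7-C8 drops to a single bond. C8-C2 rises to a double bond and C2-C3 drops to a single bond. The carbonyl group thus moves from C8 to C3, and the fluorine-bearing ring stays on C8.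

From these structures one would expect Si5 to slide from O9 to O7 through a cyclic transition state, with silicon briefly five-coordinate and both oxygens partly bonded to it. The forecaster reasoned that the cyclic geometry would keep the two silicon-oxygen distances coupled, so the two bonds should change together. The forecaster judged that the transition state would be central with both distances nearly equal. The forecaster expected a single concerted stage with no intermediate. The forecaster reasoned that long, polar bonds to silicon would make this shift easier than a proton or carbon shift, and it expected a barrier to match; it was mistaken about the proton, which moves between the oxygens of the corresponding enol with very little barrier.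

Unless the sentence names something else, read every energy as electronic energy at B3LYP-D3(BJ)/def2-SVP in the gas phase and every barrier as measured from the minimum at the reactant end of the path. The bond orders are of Wiberg's kind, in the IAO basis. The bonds to look at are O7-Si5 and O9-Si5: at 26% of the stretch of the path in which the bonds change, the electronic energy at B3LYP-D3(BJ)/def2-SVP in the gas phase is 1.5 kcal/mol above the minimum at the reactant end of the path, with O7-Si5 at 2.11 Å (bond order 0.27), O9-Si5 at 1.77 Å (0.63).

Where on this stretch does the transition state lie? The transition state is reached at 57% of the stretch of the path in which the bonds change. On its character, the blind forecast that the transition state would be central holds: early or late is judged here by the bond orders: on average the two forming and breaking bonds have come 51% of their way at the transition state (early under 40%, late over 60%), which makes it central; the place on the way, in per cent of the stretch, is a second measure.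

How high does the path climb there? The calculation gives a 5.5 kcal/mol barrier above the minimum at the reactant end of the path, in electronic energy at ωB97M-V/def2-TZVP//B3LYP-D3(BJ)/def2-SVP in the gas phase. Next to that stands a 5.3 kcal/mol barrier above the minimum at the reactant end of the path, in electronic energy at B3LYP-D3(BJ)/def2-SVP in the gas phase. The blind forecast of 15.0 kcal/mol for the barrier in electronic energy above the minimum at the reactant end of the path at B3LYP-D3(BJ)/def2-SVP in the gas phase was 9.7 kcal/mol too high.

Concerning the sequence, the blind forecast that the two bonds would change together along the path is left without a verdict here. The forecast that the path would run in one stage holds: along the path the bonds change in one stage.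

Past the transition state, O7-Si5 and O9-Si5 are again the bonds to read: at 75% of the stretch of the path in which the bonds change, the electronic energy at B3LYP-D3(BJ)/def2-SVP in the gas phase is 3.1 kcal/mol above the minimum at the reactant end of the path, with O7-Si5 at 1.82 Å (bond order 0.58), O9-Si5 at 2.00 Å (0.35). From the point at 75% of that stretch the energy has 2.2 kcal/mol yet to fall to the minimum at the product end of the path. The step as a whole has a reaction energy of 0.9 kcal/mol between the minima at the two ends of the path, in electronic energy at B3LYP-D3(BJ)/def2-SVP in the gas phase.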